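`CS(=O)(=O)[N:4]=[N+:9]=[N-:7].C/[CH:5]=[CH:3]/OC(F)(F)F`

Groups first. A methanesulfonyl group sits on N4, the substituted end of the azide `CS(=O)(=O)[N:4]=[N+:9]=[N-:7]`, and the chain runs on through N9 to the terminal nitrogen N7. In the alkene `C/[CH:5]=[CH:3]/OC(F)(F)F`, C3 bears the trifluoromethoxy group through its oxygen and C5 bears a methyl group. Each of the two alkene carbons also carries one hydrogen.

With labels, the whole step reads `CS(=O)(=O)[N:4]=[N+:9]=[N-:7].C/[CH:5]=[CH:3]/OC(F)(F)F>>CS(=O)(=O)[N:4]1[N:9]=[N:7][C@H:3](OC(F)(F)F)[C@H:5]1C`.

As drawn, from left to right, this step is a 1,3-dipolar cycloaddition of an azide to an alkene.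

Across the arrow, N4-C5 and N7-C3 are the two new bonds. C5-C3 drops to a single bond, and N4-N9 drops to a single bond as well. The methyl group stays on C5, the trifluoromethoxy group stays on C3, and the methanesulfonyl group stays on N4. At the saddle point the reacting atoms form a ring of five atoms.

The saddle point and the minima on both sides were optimised at B3LYP-D3(BJ)/def2-SVP in the gas phase. B3LYP/6-31G(d) and B3LYP-D3(BJ)/def2-TZVP come in as single points on those structures: the atoms stay where the optimisation left them, and each single point puts its own energy on them. How high does the saddle point stand above the separated azide and alkene? How far does that number differ from level to level? And what becomes of the energy of the whole step?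

Convention for everything below: energies are given in electronic energy at B3LYP-D3(BJ)/def2-SVP in the gas phase and a barrier is counted from the separated molecules, unless something else is named.

Shifts come before barriers. Which way does each single point take the number, and by how much? From B3LYP-D3(BJ)/def2-SVP to B3LYP/6-31G(d)//B3LYP-D3(BJ)/def2-SVP the barrier, counted from the separated molecules, rises by 8.1 kcal/mol; both barriers are in electronic energy in the gas phase. Next, from B3LYP-D3(BJ)/def2-SVP to B3LYP-D3(BJ)/def2-TZVP//B3LYP-D3(BJ)/def2-SVP the barrier, counted from the separated molecules, rises by 5.4 kcal/mol; both barriers are in electronic energy in the gas phase.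

Now the barriers themselves, in the same order. In the calculation, the azide and the alkene face a barrier of 14.9 kcal/mol at B3LYP-D3(BJ)/def2-SVP in the gas phase, in electronic energy, above the separated molecules. The first single point assigns the step a barrier of 23.0 kcal/mol at B3LYP/6-31G(d)//B3LYP-D3(BJ)/def2-SVP in the gas phase, in electronic energy, above the separated molecules. The second single point assigns it a barrier of 20.3 kcal/mol at B3LYP-D3(BJ)/def2-TZVP//B3LYP-D3(BJ)/def2-SVP in the gas phase, in electronic energy, above the separated molecules.

Now the reaction energies, with the levels in the same order again. Going from the azide and the alkene to the ring product, the calculation has a reaction energy of -27.6 kcal/mol at B3LYP-D3(BJ)/def2-SVP in the gas phase, in electronic energy, between the separate, relaxed molecules of the two sides. The first single point, on the same minima, assigns a reaction energy of -20.2 kcal/mol at B3LYP/6-31G(d)//B3LYP-D3(BJ)/def2-SVP in the gas phase, in electronic energy, between the separate, relaxed molecules of the two sides. The second single point assigns a reaction energy of -19.6 kcal/mol at B3LYP-D3(BJ)/def2-TZVP//B3LYP-D3(BJ)/def2-SVP in the gas phase, in electronic energy, between the separate, relaxed molecules of the two sides. Outside that comparison, ωB97M-V/def2-TZVP, which benchmarks usually find more accurate, gives this step a barrier of 22.9 kcal/mol and a reaction energy of -29.5 kcal/mol on the same geometries.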